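A: Start at the reactant end, where every bond is still as drawn. The molecule is `O=[CH:8][CH:6]1N[CH:1]=[CH:2]1`, a four-membered ring made of C6, the nitrogen, C1 and C2. C1 and C2 share the double bond, and C6 carries the aldehyde carbon C8.

B: And the product?

A: `O=[CH:8][CH:2]1[CH:1]2N[CH:6]21`. The aldehyde group now sits on C2, and C6 is bonded to C1 across the old ring, so the product is bicyclic, with the nitrogen bridging C1 and C6.

B: Then let me list the changes. C6-C1 forms, C8-C2 forms, and C6-C8 breaks. C1-C2 drops to a single bond. Which atoms make up the reacting ring?

A: C6, C8, C2 and C1; at the transition state the reacting atoms form a ring of four atoms.

B: So the formyl group migrates from C6 to C2 while the ring is bridged. My questions are these. Do the three bond changes go together or one after the other? Where on the path does the transition state lie? How high is the barrier?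

A: Two conventions are needed for that. For the energies, the level is B3LYP-D3(BJ)/def2-SVP in the gas phase and the energies are given in electronic energy, unless something else is named; a barrier is counted from the minimum at the reactant end of the path. For the bonds, by bond order is meant the Wiberg bond order in the IAO basis.

B: Good. Take a point close to the start of the stretch. How near is C8 to C2 there, and what holds C8 to C6?

A: In the calculation, 2% into the stretch of the path in which the bonds change, the electronic energy at B3LYP-D3(BJ)/def2-SVP in the gas phase stands at 26.1 kcal/mol above the minimum at the reactant end of the path; C6-C1 is 1.96 Å long (bond order 0.04), C8-C2 is 2.01 Å long (0.20), C6-C8 is 1.46 Å long (1.01).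

B: Next I want a point near the top of the profile. What to look at there is the aldehyde carbon, held between its old partner C6 and its new partner C2, and the contact across the ring from C6 to C1.

A: The computed path shows that 49% into that stretch the energy stands at 62.0 kcal/mol; C6-C1 is 1.72 Å long (bond order 0.46), C8-C2 is 1.60 Å long (0.81), C6-C8 is 1.60 Å long (0.78).

B: Is that the saddle point itself?

A: It stands close by; the transition state lies at 45% of the stretch of the path in which the bonds change.

B: Now the sequence. Of the two bonds to the migrating carbon, which changes first?

A: As for these two, along the path C8-C2 changes before C6-C8.

B: And the two new bonds against each other?

A: Here along the path C8-C2 changes before C6-C1.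

B: Is there any resting place along the way, or does everything happen in one go?

A: On that, the path has a single stage.

B: That leaves the height. What does the climb come to?

A: The optimised saddle point gives a barrier of 62.3 kcal/mol in electronic energy above the minimum at the reactant end of the path at B3LYP-D3(BJ)/def2-SVP in the gas phase.

B: And with the second functional on the same geometries?

A: The single-point energies yield a barrier of 57.8 kcal/mol in electronic energy above the minimum at the reactant end of the path at ωB97M-V/def2-TZVP//B3LYP-D3(BJ)/def2-SVP in the gas phase.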